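Which bonds change in the step `C/[CH:1]=[C:6](/[C:2](=[OH+])[CH:7]=[CH2:9])[O:5]C>>C[C@@H:1]1[CH2:9][CH+:7][C:2](O)=[C:6]1[O:5]C`, and how high is its barrier? As drawn, from left to right, this step is a Nazarov cyclisation.

The bond to be made is C9-C1, and no bond has to be broken outright. C9-C7 drops to a single bond, and C6-C1 drops to a single bond. The reactant is an open-chain cation, a protonated ketone. At the middle of its chain stands C2, a carbonyl carbon whose oxygen carries a hydrogen and the formal positive charge. C2 is bonded to two alkene carbons, C7 and C6. On one side, C7 bears one hydrogen and is double-bonded to C9, a methylene end with two hydrogens and no other substituent. On the other side, C6 bears the methoxy group through O5 and is double-bonded to C1, which carries one hydrogen and a methyl group. The two atoms that have to meet are therefore the methylene end C9 and the methyl-bearing C1. Three atoms lie between them along the chain: C7, C2 and C6. Joining C9 to C1 closes a ring of five carbons, and this ring is what is new in the product. There, C1 is a stereocentre bearing the methyl group and one hydrogen, and C9 is a ring methylene. The oxygen on C2 is a neutral hydroxyl group, the ring's one double bond joins C2 and C6, with the methoxy group on C6, and the formal positive charge stands on C7, which bears one hydrogen.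

Barriers from the reactant at its lowest located minimum, in electronic energy, in the gas phase, on geometries optimised at B3LYP-D3(BJ)/def2-SVP. -0.4 kcal/mol: by so much this step's barrier moves from B3LYP-D3(BJ)/def2-SVP, 16.9 kcal/mol, to B3LYP-D3(BJ)/def2-TZVP, 16.5 kcal/mol. In its class, 133 steps computed alike, the same change comes to -0.4 kcal/mol in the median and to between -1.4 kcal/mol and +0.2 kcal/mol in eight of ten: this step lies inside that span. The class's median move, -0.4 kcal/mol, is small: what counts on a next step of this class computed alike is the allowance: the barrier at B3LYP-D3(BJ)/def2-SVP with the median added came within 1.0 kcal/mol of the barrier at B3LYP-D3(BJ)/def2-TZVP in eight of ten or more of these steps. On this step itself 16.9 kcal/mol with the median added gives 16.5 kcal/mol, 0.0 kcal/mol from the 16.5 kcal/mol at B3LYP-D3(BJ)/def2-TZVP: within that allowance; taken as it is, the barrier at B3LYP-D3(BJ)/def2-SVP misses that at B3LYP-D3(BJ)/def2-TZVP by 0.4 kcal/mol; this step is itself among the 133 steps counted.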